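How can one diene and one aldehyde give four different rings, and what does the calculation say about each route?

All four paths set out from the same two molecules, the diene `CC(=O)O/[CH:2]=[CH:3]\[CH:9]=[CH2:1]` and the aldehyde `FC[CH:4]=[O:8]`. Read the labels with care. C2 carries the oxygen of the acetate group, C1 is the methylene end of the diene, and C3 and C9 lie between them. In the aldehyde, C4 and O8 are the two atoms of the carbonyl group, and C4 carries the fluoromethyl group.

The paths differ in two ways. One difference is which ends meet. On the exo ortho path, `CC(=O)O/[CH:2]=[CH:3]\[CH:9]=[CH2:1].FC[CH:4]=[O:8]>>CC(=O)O[C@H:2]1[CH:3]=[CH:9][CH2:1][O:8][C@H:4]1CF`, C2-C4 forms and C1-O8 forms. On the exo meta path, `CC(=O)O/[CH:2]=[CH:3]\[CH:9]=[CH2:1].FC[CH:4]=[O:8]>>CC(=O)O[C@H:2]1[CH:3]=[CH:9][CH2:1][C@@H:4](CF)[O:8]1`, C1-C4 forms and C2-O8 forms. The other difference is a name, endo or exo. The endo ortho path makes the same two bonds as the exo ortho path, and the endo meta path makes the same two bonds as the exo meta path. Their drawn products differ in the configuration at C2: compare `CC(=O)O[C@H]1C=CCO[C@H]1CF` with `CC(=O)O[C@@H]1C=CCO[C@H]1CF`, and `CC(=O)O[C@H]1C=CC[C@@H](CF)O1` with `CC(=O)O[C@@H]1C=CC[C@@H](CF)O1`.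

Every product is a six-membered ring that holds O8. In each of them C3-C9 rises to a double bond. C2-C3 drops to a single bond, C9-C1 drops to a single bond, and C4-O8 drops to a single bond.

Three questions are now open. What do the four transition states look like? How high is each barrier? And does anything go along with the barrier?

Take the geometries now, with one measure in hand: by bond order is meant the Wiberg bond order in the IAO basis, at B3LYP-D3(BJ)/def2-SVP. At each transition state the reacting atoms form a ring of six atoms. How long are the new bonds there, and how far has each one come?

Begin with the exo ortho path, where the optimised structure has C2-C4 at 2.11 Å and C1-O8 at 1.99 Å at the transition state of the exo ortho path. Here C2-C4 stands at 44% of its change in bond order, and C1-O8 stands at 40% of its change in bond order.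

Now turn to the exo meta path, whose saddle point has C1-C4 at 2.06 Å and C2-O8 at 2.06 Å at the transition state of the exo meta path. Here C1-C4 stands at 47% of its change in bond order, and C2-O8 stands at 31% of its change in bond order.

The endo ortho path makes the ortho bonds again, and its optimised structure has C2-C4 at 2.03 Å and C1-O8 at 2.01 Å at the transition state of the endo ortho path. Here C2-C4 stands at 47% of its change in bond order, and C1-O8 stands at 40% of its change in bond order.

That leaves the endo meta path, whose saddle point has C1-C4 at 2.03 Å and C2-O8 at 2.06 Å at the transition state of the endo meta path. Here C1-C4 stands at 48% of its change in bond order, and C2-O8 stands at 31% of its change in bond order.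

With the geometries laid out, we can turn to energies, and one convention comes with them: unless the sentence names something else, read every energy as electronic energy at ωB97M-V/def2-TZVP on geometries from B3LYP-D3(BJ)/def2-SVP in the gas phase and every barrier as measured from the separated molecules. In the calculation the four paths stand in rising order of the barrier in electronic energy above the separated molecules at ωB97M-V/def2-TZVP//B3LYP-D3(BJ)/def2-SVP in the gas phase: the endo meta path, 22.9 kcal/mol; the exo meta path, 24.2 kcal/mol; the endo ortho path, 26.0 kcal/mol; the exo ortho path, 30.3 kcal/mol.

Set the two meta paths side by side: the barrier in electronic energy above the separated molecules at ωB97M-V/def2-TZVP//B3LYP-D3(BJ)/def2-SVP in the gas phase of the endo meta path lies 1.3 kcal/mol below that of the exo meta path. For that pair, the endo meta path is favoured over the exo meta path, of the paths computed. Among the two endo paths, the barrier in electronic energy above the separated molecules at ωB97M-V/def2-TZVP//B3LYP-D3(BJ)/def2-SVP in the gas phase of the endo ortho path lies 3.1 kcal/mol above that of the endo meta path. Across all four, the calculation shows a range of 7.4 kcal/mol between the lowest and the highest value of the barrier in electronic energy above the separated molecules at ωB97M-V/def2-TZVP//B3LYP-D3(BJ)/def2-SVP in the gas phase in the series.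

Where along its path does each transition state stand? For the ortho bonds, the transition state of the exo ortho path is central, and the transition state of the endo ortho path is central. For the meta bonds, the transition state of the exo meta path is early, and the transition state of the endo meta path is early.

Now compare the two sides of each reaction, the products against the starting molecules. The calculation places the four paths in rising order of the reaction energy in electronic energy between the separate, relaxed molecules of the two sides at ωB97M-V/def2-TZVP//B3LYP-D3(BJ)/def2-SVP in the gas phase: the endo meta path, -35.1 kcal/mol; the exo meta path, -33.8 kcal/mol; the exo ortho path, -29.4 kcal/mol, and the endo ortho path, -28.7 kcal/mol, about the same.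

Does the reaction energy go along with the barrier here?

Among the four paths, in every pair that differs in both, the lower barrier in electronic energy above the separated molecules at ωB97M-V/def2-TZVP//B3LYP-D3(BJ)/def2-SVP in the gas phase goes with the lower reaction energy between the separate, relaxed molecules of the two sides; in one further pair the barrier differs though the reaction energy does not.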